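Two bonds have to change in `COc1ccc([C@H:6]([C:8]#[CH:3])[O:9][S:1]C)cc1>>COc1ccc([CH:6]=[C:8]=[CH:3][S@@:1](C)=[O:9])cc1`: C3-S1 forms and C6-O9 breaks. On the left, O9 links C6 to S1, and C3 is the terminal alkyne carbon, triple-bonded to C8. On the right, S1 holds C3, O9 and its methyl group, while C6, C8 and C3 stand in a chain of two double bonds. C8-C6 rises to a double bond. O9-S1 rises to a double bond as well. The methoxyphenyl ring on C6 stays as drawn.

What kind of step is this? The step drawn here, read from left to right, is a [2,3]-sigmatropic rearrangement of a propargylic sulfenate to an allenyl sulfoxide. At the saddle point, the reacting atoms C3, C8, C6, O9 and S1 form a ring of five atoms.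

Where do the structures come from? The saddle point and the minima on both sides were optimised at B3LYP-D3(BJ)/def2-SVP, and each further level below is a single point on those structures.

How high is the barrier at the level of the structures, and where does the product lie against the reactant? What follows is electronic energy at B3LYP-D3(BJ)/def2-SVP in the gas phase, with each barrier counted from the reactant at its lowest located minimum, wherever nothing else is named. The climb to the saddle point comes out as a barrier of 18.1 kcal/mol above the reactant at its lowest located minimum, in electronic energy at B3LYP-D3(BJ)/def2-SVP in the gas phase. Across the whole step, the calculation has a 1.5 kcal/mol reaction energy between the reactant and the product, each at its lowest located minimum, in electronic energy at B3LYP-D3(BJ)/def2-SVP in the gas phase.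

What does the dispersion term do to these numbers? The level to take here is B3LYP/def2-SVP, with the same basis set and the dispersion term left out. Its single point yields a barrier of 17.9 kcal/mol above the reactant at its lowest located minimum, in electronic energy at B3LYP/def2-SVP//B3LYP-D3(BJ)/def2-SVP in the gas phase. For the whole step, this level has a -0.4 kcal/mol reaction energy between the reactant and the product, each at its lowest located minimum, in electronic energy at B3LYP/def2-SVP//B3LYP-D3(BJ)/def2-SVP in the gas phase. At B3LYP-D3(BJ)/def2-SVP, in electronic energy, the D3(BJ) dispersion term moves the barrier, counted from the reactant at its lowest located minimum, by 0.2 kcal/mol: the two values count as about the same.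

What does another functional give on the same basis set? The single point at PBE0-D3(BJ)/def2-SVP yields a barrier of 20.4 kcal/mol above the reactant at its lowest located minimum, in electronic energy at PBE0-D3(BJ)/def2-SVP//B3LYP-D3(BJ)/def2-SVP in the gas phase. For the whole step, it has a -0.1 kcal/mol reaction energy between the reactant and the product, each at its lowest located minimum, in electronic energy at PBE0-D3(BJ)/def2-SVP//B3LYP-D3(BJ)/def2-SVP in the gas phase. From B3LYP-D3(BJ)/def2-SVP to PBE0-D3(BJ)/def2-SVP//B3LYP-D3(BJ)/def2-SVP the barrier, counted from the reactant at its lowest located minimum, rises by 2.3 kcal/mol; both barriers are in electronic energy in the gas phase.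

And with a change of functional and basis set at once? The remaining level is ωB97X-D/def2-TZVP, and its single point yields a barrier of 21.7 kcal/mol above the reactant at its lowest located minimum, in electronic energy at ωB97X-D/def2-TZVP//B3LYP-D3(BJ)/def2-SVP in the gas phase. For the whole step, it has a -9.3 kcal/mol reaction energy between the reactant and the product, each at its lowest located minimum, in electronic energy at ωB97X-D/def2-TZVP//B3LYP-D3(BJ)/def2-SVP in the gas phase. From B3LYP-D3(BJ)/def2-SVP to ωB97X-D/def2-TZVP//B3LYP-D3(BJ)/def2-SVP the barrier, counted from the reactant at its lowest located minimum, rises by 3.6 kcal/mol; both barriers are in electronic energy in the gas phase.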